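Look at the two molecules as they are drawn before you think of any energy. In `O[N:5]=[N+:2]=[N-:6]` three nitrogens stand in a row: N5 carries a hydroxyl group, the middle atom N2 has the formal positive charge, and the end atom N6 has the formal negative one. The partner, `[NH:7]=[CH2:8]`, is a carbon-nitrogen double bond with a methylene end, C8, and a hydrogen on N7. What has to happen to reach `O[N:5]1[NH:7][CH2:8][N:6]=[N:2]1`? The bonds C8-N6 and N5-N7 are the new bonds, and C8-N7 and N2-N5 each drop to a single bond. The product as drawn is a ring of five atoms, with the hydroxyl group still on N5 and the hydrogen still on N7. And at the saddle point? There the reacting atoms form a ring of five atoms as well.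

Now you need an energy, and you need to know what kind. Here is the convention: the level is B3LYP-D3(BJ)/def2-SVP in the gas phase and the energies are given in electronic energy, unless something else is named; a barrier is counted from the separated molecules. The saddle point and the minima on both sides were optimised at that level only, and every other level is a single point on those structures. So ask yourself two things. By how much does the barrier differ at each of the other levels? And how high is it at each of them?

Take the differences in turn, beginning with the level nearest in name. In the calculation, set against B3LYP-D3(BJ)/def2-SVP, B3LYP/def2-SVP//B3LYP-D3(BJ)/def2-SVP raises the barrier, counted from the separated molecules, by 3.8 kcal/mol, both in electronic energy in the gas phase. What about the next one? Set against B3LYP-D3(BJ)/def2-SVP, M06-2X/def2-TZVP//B3LYP-D3(BJ)/def2-SVP raises the barrier, counted from the separated molecules, by 6.7 kcal/mol, both in electronic energy in the gas phase. For the remaining level, set against B3LYP-D3(BJ)/def2-SVP, ωB97M-V/def2-TZVP//B3LYP-D3(BJ)/def2-SVP raises the barrier, counted from the separated molecules, by 5.0 kcal/mol, both in electronic energy in the gas phase.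

Now the barriers themselves, in the same order of levels. The computed values come out like this: keeping the structures of the saddle point and of the minima on both sides as B3LYP-D3(BJ)/def2-SVP gave them, the barrier in electronic energy above the separated molecules in the gas phase is 15.6 kcal/mol at B3LYP-D3(BJ)/def2-SVP, 19.4 kcal/mol at B3LYP/def2-SVP, 22.3 kcal/mol at M06-2X/def2-TZVP and 20.6 kcal/mol at ωB97M-V/def2-TZVP.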